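Groups at the reacting atoms in `C[Si](C)(C)O[CH2:1][CH2:9][S@@:3](C)=[O:6]>>C[S:3][OH:6].C[Si](C)(C)O[CH:1]=[CH2:9]`: C1 carries the trimethylsilyloxy group and two hydrogens, one of them the named H1. Its neighbour C9 is a methylene carbon bonded to S3. S3 carries a methyl group and O6, drawn with a double bond, and the drawing gives S3 a defined configuration. The step drawn here, read from left to right, is a sulfoxide syn elimination. The left side is one molecule, `C[S@@:3](=[O:6])[CH2:9][CH2:1]O[Si](C)(C)C`: a sulfoxide whose sulfur and silyl ether oxygen are linked by a two-carbon chain. The right side is two molecules. One is `C[S:3][OH:6]`, methanesulfenic acid, and the other is `[CH2:9]=[CH:1]O[Si](C)(C)C`, trimethylsilyl vinyl ether. H1 passes from C1 to O6, and H1-O6 is the one new bond on the product side. Two bonds are gone: H1-C1 and C9-S3. C1-C9 rises to a double bond, which makes up the vinyl unit of the ether, with the silyloxy group on C1 and C9 as the methylene end. The sulfur-oxygen link, drawn double in the reactant, is drawn single in the acid, where O6 bears the former H1. The sulfur of the acid has no configuration drawn.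

Each reaction energy is taken between the separate, relaxed molecules of the two sides; the two levels differ in how the energy is computed, not in the structures: the geometries are those of B3LYP-D3(BJ)/def2-SVP; all energies are electronic energies in the gas phase. This step's reaction energy is 11.7 kcal/mol at B3LYP-D3(BJ)/def2-SVP and 16.9 kcal/mol at ωB97M-V/def2-TZVP; the shift is +5.2 kcal/mol. Within the class, over 87 counted steps, the shift has a median of +6.2 kcal/mol, eight of ten from +4.6 kcal/mol to +7.3 kcal/mol; among those counted, this step lies inside that span. With a further step of this class in hand, add 6.2 kcal/mol to the value at B3LYP-D3(BJ)/def2-SVP, and the result estimates that step's reaction energy at ωB97M-V/def2-TZVP; 1.6 kcal/mol is the margin, that span's farthest reach from its median; the margin tells how well the one level can stand in for the other in this class, not how accurate either is. For this step the rule yields 11.7 kcal/mol plus 6.2 kcal/mol, that is 17.9 kcal/mol; at ωB97M-V/def2-TZVP the calculation gives 16.9 kcal/mol, a gap of 1.0 kcal/mol, inside the margin.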